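Student: How do I think through this ring closure from the drawing alone?

Tutor: At the saddle point, which of the two new ring bonds is the shorter one? Start with the reaction as drawn: `c1csc(/[CH:7]=[CH:9]/[CH:5]=[CH2:6])c1.COC(=O)[CH:8]=[CH2:1]>>COC(=O)[C@H:8]1[C@H:7](c2cccs2)[CH:9]=[CH:5][CH2:6][CH2:1]1`. Partner A is `[CH2:6]=[CH:5]/[CH:9]=[CH:7]/c1cccs1`, which bears C5, C6, C7 and C9, and partner B is `[CH2:1]=[CH:8]C(=O)OC`, which bears C1 and C8. As drawn, from left to right, this step is a Diels-Alder reaction.

Now read the labels. C6 is a methylene end of partner A, and C7, at the other end of its four-carbon chain, bears the thiophene ring. C1 is the methylene end of partner B, and C8 bears the ester group. The product holds a six-membered ring of C8, C7, C9, C5, C6 and C1. Two bonds form, C6-C1 and C7-C8. C5-C9 rises to a double bond, while C6-C5, C9-C7 and C1-C8 each drop to a single bond.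

That leaves open questions. Do the two new bonds grow evenly? Does the path pause at an intermediate? Which partner gives electrons, what does bending each partner cost, and how high is the barrier?

Take the saddle point: C6-C1 at the transition state, 2.04 Å, is shorter than C7-C8, 2.58 Å. How far has each bond come? Here by bond order is meant the Wiberg bond order in the IAO basis, by charge the IAO charge, at B3LYP-D3(BJ)/def2-SVP. C6-C1 stands at 47% of its change in bond order at the transition state, and C7-C8 stands at 21% of its change in bond order. Along the path C7-C8 lags behind C6-C1. As for a pause, the path runs in one stage. Where does this structure lie between reactants and product? On average the two forming bonds stand at 34% of their change in bond order at the transition state, and the transition state is early.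

Which way does charge move? Partner A has given up 0.11 e of charge at the transition state, and partner B has taken up 0.11 e of charge at the transition state.

Let us turn to energies: energies are given in enthalpy at ωB97M-V/def2-TZVP//B3LYP-D3(BJ)/def2-SVP in the gas phase and a barrier is counted from the separated molecules, unless something else is named. Which orbital pair stands closer? The gap from the HOMO of partner B to the LUMO of partner A at B3LYP-D3(BJ)/def2-SVP, 5.9 eV, is larger than the gap from the HOMO of partner A to the LUMO of partner B at B3LYP-D3(BJ)/def2-SVP, 4.2 eV. What does the bending cost? The electronic distortion energy of partner A at B3LYP-D3(BJ)/def2-SVP in the gas phase, 16.9 kcal/mol, is larger than that of partner B, 9.9 kcal/mol. And the attraction between the two bent partners? The calculation finds an electronic interaction energy of -19.1 kcal/mol between the two distorted partners at the transition state at B3LYP-D3(BJ)/def2-SVP in the gas phase.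

How high is the barrier? For this step the computed climb is a barrier of 16.4 kcal/mol above the separated molecules, in enthalpy at ωB97M-V/def2-TZVP//B3LYP-D3(BJ)/def2-SVP in the gas phase. Where does the step end? It closes with a -39.7 kcal/mol reaction energy between the separate, relaxed molecules of the two sides, in enthalpy at ωB97M-V/def2-TZVP//B3LYP-D3(BJ)/def2-SVP in the gas phase.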